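`COC(=O)[N-:4][N+:5](C)=[CH2:2].C/[CH:9]=[CH:7]/C>>COC(=O)[N:4]1[N:5](C)[CH2:2][C@@H:9](C)[C@@H:7]1C`

`COC(=O)[N-:4][N+:5](C)=[CH2:2].C/[CH:9]=[CH:7]/CO>>COC(=O)[N:4]1[N:5](C)[CH2:2][C@H:9](C)[C@H:7]1CO`

The two reactions shown share their class: either one, taken from left to right as drawn, is a 1,3-dipolar cycloaddition of an azomethine imine to an alkene.

The single change between the two reactions lies on C7: the methyl member carries a methyl group on that carbon, the hydroxymethyl member a hydroxymethyl group. On the left-hand side of each stands the same azomethine imine, with a negative formal charge on N4, which bears a methoxycarbonyl group, and a positive formal charge on N5, which bears a methyl group and is doubly bonded to the methylene carbon C2. Beside it stands an alkene whose double bond joins C7 to C9, which bears a methyl group. The right-hand side of each is one uncharged molecule, built on a five-membered ring of N4, N5, C2, C9 and C7. Two bonds are new in it: C2-C9 forms and N4-C7 forms. C2-N5 drops to a single bond, and C9-C7 drops to a single bond. The varied group sits on C7 on both sides: on the left-hand side on an alkene carbon, on the right-hand side on a ring carbon bonded to N4 and C9. C7 is itself an atom whose bonds change, and in the hydroxymethyl member the hydroxyl oxygen is separated from it by one carbon.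

The reaction energies compared are electronic ones, for the gas phase; a difference of 1.0 kcal/mol or less is too close to call; above that, the lower reaction energy is the more negative or less positive one; a reaction energy is, for both members, the difference between the separate, relaxed molecules of the two sides, left-hand side subtracted from right-hand side; the four numbers rest on the structures optimised at B3LYP-D3(BJ)/def2-SVP. At B3LYP/def2-SVP the methyl member shows a reaction energy of -41.5 kcal/mol, the hydroxymethyl member one of -47.3 kcal/mol, so that the hydroxymethyl member lies 5.8 kcal/mol lower. The reaction energies at B3LYP-D3(BJ)/def2-SVP are -50.0 kcal/mol (the methyl member) and -56.4 kcal/mol (the hydroxymethyl member), so that the hydroxymethyl member lies 6.4 kcal/mol lower. The difference, the hydroxymethyl member's reaction energy less the methyl member's, is what a formal exchange would cost or give: the hydroxymethyl member's reaction forwards together with the methyl member's backwards. Putting B3LYP-D3(BJ)/def2-SVP in place of B3LYP/def2-SVP shifts the methyl member's reaction energy by -8.5 kcal/mol and the hydroxymethyl member's by -9.1 kcal/mol: the difference goes from -5.8 kcal/mol to -6.4 kcal/mol, a change of 0.6 kcal/mol. For this class the count runs over 288 pairs, which draw on 303 reactions: 0.7 kcal/mol is the median size of a difference's change, 8.4 kcal/mol that of a reaction energy's shift; in eight pairs out of ten the change is 1.4 kcal/mol or less; 199 pairs can be ranked at B3LYP/def2-SVP, and at B3LYP-D3(BJ)/def2-SVP the ranking is unchanged in 174, reversed in 2 and lost, as too close, in 23; the pairs counted for the class include this pair. For a pair of the class that was not counted, no correction is applied: the difference at B3LYP/def2-SVP is taken over at B3LYP-D3(BJ)/def2-SVP, and eight times out of ten that misses by 1.4 kcal/mol or less; in 174 of the 199 ranked pairs the lower member stays the same; one reaction energy alone shifts by 8.4 kcal/mol in the median, at least double the 0.7 kcal/mol of a difference; the 1.4 kcal/mol reflects how the differences scatter, not how accurate either level is. The rule, applied to this pair, misses by 0.6 kcal/mol, within the 1.4 kcal/mol allowed; and the hydroxymethyl member keeps the lower reaction energy from B3LYP/def2-SVP to B3LYP-D3(BJ)/def2-SVP.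

How often such an estimate holds was counted on some computed cases of the class; for further cases it may hold less often.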